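For the step `C[B:7](C)[O:5][CH:6]=[CH2:8].CC(C)[CH:1]=[O:3]>>CC(C)[C@@H:1]([CH2:8][CH:6]=[O:5])[O:3][B:7](C)C`, what does the transition state look like, and how high is its barrier?

The step drawn here, read from left to right, is an aldol addition of a boron enolate to an aldehyde over a ring of six in which boron passes from the enolate's oxygen to the aldehyde's. Partner A is `[CH2:8]=[CH:6][O:5][B:7](C)C`, which bears O5, C6, B7 and C8, and partner B is `CC(C)[CH:1]=[O:3]`, which bears C1 and O3.

Reading the drawing, C8-C1 forms, B7-O3 forms and O5-B7 breaks. In the same step C6-O5 rises to a double bond, C8-C6 drops to a single bond and O3-C1 drops to a single bond. C8 is a methylene end with nothing on it but hydrogen, C1 carries a hydrogen and an isopropyl group, and B7 carries two methyl groups.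

Charges are IAO charges and bond orders are Wiberg bond orders in the IAO basis, at B3LYP-D3(BJ)/def2-SVP. Three questions are open. Does the carbon-carbon bond or the transfer of boron come further by the saddle point? Which of the two bonds at boron has changed more? Which partner gives up charge?

At the saddle point the reacting atoms form a ring of six atoms, in a chair. The optimised structure has C8-C1 at 2.26 Å and B7-O3 at 1.57 Å and O5-B7 at 1.53 Å at the transition state. For scale, the path starts with an O5-B7 distance of 1.39 Å at the reactant end of the path and ends with a C8-C1 distance of 1.53 Å at the product end of the path. On the scale of bond order, C8-C1 has covered 32% of the way to its product bond order at the transition state, and O5-B7 has covered 32% of the way to its product bond order. O5-B7 and C8-C1 are about equally far along at the transition state, and at the transition state, O5-B7 is less advanced than B7-O3. On average the three forming and breaking bonds stand at 39% of their change in bond order at the transition state, and the transition state is early.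

Which bond carries the motion across the saddle point? The saddle point has a single imaginary frequency of 221i cm-1, and of the stretching of the three forming and breaking bonds in the imaginary mode, C8-C1 makes up 95%.

As for the charge, partner B has given up 0.12 e of charge at the transition state, and partner A has taken up 0.12 e of charge at the transition state.

Now the energies: what follows is electronic energy at PBE0-D3(BJ)/def2-SVP on geometries from B3LYP-D3(BJ)/def2-SVP in the gas phase, with each barrier counted from the complex of the two partners, wherever nothing else is named. What does it cost to bend each partner into the shape of the saddle point? The electronic distortion energy of partner A at B3LYP-D3(BJ)/def2-SVP in the gas phase, 39.1 kcal/mol, is larger than that of partner B, 9.2 kcal/mol. Opposite that cost stands an electronic interaction energy of -50.0 kcal/mol between the two distorted partners at the transition state at B3LYP-D3(BJ)/def2-SVP in the gas phase.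

How high is the climb from the complex to the saddle point? The calculation gives a 2.0 kcal/mol barrier at PBE0-D3(BJ)/def2-SVP//B3LYP-D3(BJ)/def2-SVP in the gas phase, in electronic energy, above the complex of the two partners. Where does the step end? It closes with a -25.2 kcal/mol reaction energy at PBE0-D3(BJ)/def2-SVP//B3LYP-D3(BJ)/def2-SVP in the gas phase, in electronic energy, between the minima at the two ends of the path.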